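Start with what the drawing of the reactant, `O=[S:6]1(=O)[CH2:9][CH:7]=[C:3](c2cccnc2)[CH2:4]1`, can vouch for. It is a five-membered ring of four carbons and one sulfur, and the sulfur carries two oxygens. S6 is bonded to two methylene carbons, C9 and C4. C7 carries one hydrogen, and C3 carries a pyridine ring.

What has to change to reach `O=[S:6]=O` and the diene `[CH2:9]=[CH:7][C:3](=[CH2:4])c1cccnc1`? C9-S6 breaks and C4-S6 breaks in the same step. C7-C3 drops to a single bond. C9-C7 rises to a double bond, and so does C3-C4.

That covers the bonds, yet it leaves the energies open. How high is the saddle point? What separates the two sides? And how far does each answer depend on the level of theory used? Before any figure is trusted, its origin needs stating. The saddle point and the minima on both sides were optimised at B3LYP-D3(BJ)/def2-SVP in the gas phase, and each further level here is a single point on those structures. Energies are given in electronic energy at B3LYP-D3(BJ)/def2-SVP in the gas phase, unless something else is named, and a barrier is counted from the reactant at its lowest located minimum.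

How high, then, at the level that produced the structures? The calculation arrives at a 19.7 kcal/mol barrier in electronic energy above the reactant at its lowest located minimum at B3LYP-D3(BJ)/def2-SVP in the gas phase. And the two sides? Here the calculation has a reaction energy in electronic energy between the separate, relaxed molecules of the two sides at B3LYP-D3(BJ)/def2-SVP in the gas phase that comes to 9.1 kcal/mol.

A sceptic now asks what these figures are worth elsewhere. Take B3LYP/6-31G(d) next, whose name stands closest to the first. It yields a 23.1 kcal/mol barrier in electronic energy above the reactant at its lowest located minimum at B3LYP/6-31G(d)//B3LYP-D3(BJ)/def2-SVP in the gas phase, and for the two sides a reaction energy in electronic energy between the separate, relaxed molecules of the two sides at B3LYP/6-31G(d)//B3LYP-D3(BJ)/def2-SVP in the gas phase that comes to 6.9 kcal/mol. How large is the shift? Going from B3LYP-D3(BJ)/def2-SVP to B3LYP/6-31G(d)//B3LYP-D3(BJ)/def2-SVP, in electronic energy in the gas phase, raises the barrier, counted from the reactant at its lowest located minimum, by 3.4 kcal/mol.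

What does M06-2X/6-311+G(d,p) say of this saddle point? It yields a 27.9 kcal/mol barrier in electronic energy above the reactant at its lowest located minimum at M06-2X/6-311+G(d,p)//B3LYP-D3(BJ)/def2-SVP in the gas phase. The two sides need checking too, and they come out with a reaction energy in electronic energy between the separate, relaxed molecules of the two sides at M06-2X/6-311+G(d,p)//B3LYP-D3(BJ)/def2-SVP in the gas phase that comes to 14.1 kcal/mol. The shift needs its own figure: going from B3LYP-D3(BJ)/def2-SVP to M06-2X/6-311+G(d,p)//B3LYP-D3(BJ)/def2-SVP, in electronic energy in the gas phase, raises the barrier, counted from the reactant at its lowest located minimum, by 8.2 kcal/mol.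

The same three questions go to the next level. The calculation reports a 29.1 kcal/mol barrier in electronic energy above the reactant at its lowest located minimum at ωB97X-D/6-311+G(d,p)//B3LYP-D3(BJ)/def2-SVP in the gas phase. For the two sides there is a reaction energy in electronic energy between the separate, relaxed molecules of the two sides at ωB97X-D/6-311+G(d,p)//B3LYP-D3(BJ)/def2-SVP in the gas phase that comes to 12.9 kcal/mol. And the shift? Going from B3LYP-D3(BJ)/def2-SVP to ωB97X-D/6-311+G(d,p)//B3LYP-D3(BJ)/def2-SVP, in electronic energy in the gas phase, raises the barrier, counted from the reactant at its lowest located minimum, by 9.4 kcal/mol.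

One level remains. Its figure for the saddle point is a 32.5 kcal/mol barrier in electronic energy above the reactant at its lowest located minimum at PBE0-D3(BJ)/def2-TZVP//B3LYP-D3(BJ)/def2-SVP in the gas phase. Between the two sides stands a reaction energy in electronic energy between the separate, relaxed molecules of the two sides at PBE0-D3(BJ)/def2-TZVP//B3LYP-D3(BJ)/def2-SVP in the gas phase that comes to 26.7 kcal/mol. What is the shift this time? Going from B3LYP-D3(BJ)/def2-SVP to PBE0-D3(BJ)/def2-TZVP//B3LYP-D3(BJ)/def2-SVP, in electronic energy in the gas phase, raises the barrier, counted from the reactant at its lowest located minimum, by 12.8 kcal/mol.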